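On seeing `CC(C)(C)[N:3]=[N+:8]=[N-:7].C[C:9](CO)=[CH2:5]>>CC(C)(C)[N:3]1[N:8]=[N:7][CH2:5][C@@:9]1(C)CO`, the forecaster thought of a weak dipole meeting a poor partner. As drawn, from left to right, this step is a 1,3-dipolar cycloaddition of an azide to an alkene. Partner A is `CC(C)(C)[N:3]=[N+:8]=[N-:7]`, which bears N3, N7 and N8, and partner B is `[CH2:5]=[C:9](C)CO`, which bears C5 and C9.

What can be read off before anything is estimated? N3 carries the tert-butyl group, C9 carries a methyl and a hydroxymethyl group, and C5 is a plain methylene end. N7 is the terminal nitrogen of the azide. N3-C9 and N7-C5 form, and these two new bonds close a ring of five atoms. C9-C5 drops to a single bond, and N3-N8 drops to a single bond as well.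

How high should the climb be? The forecaster reasoned that the tert-butyl group on N3 would add to the barrier because it stands at the carbon bearing two substituents. The forecaster argued that the two alkyl groups on the alkene would give the step hardly any polar acceleration. The forecaster concluded with one figure for the barrier above the complex.

What of the two contacts at the saddle point? The forecaster judged that N3-C9 should be the longer and less developed contact, with a tert-butyl group on one side and a fully substituted carbon on the other. It reasoned that N7-C5 should be the shorter bond, joining the terminal nitrogen to the unsubstituted methylene carbon. The forecaster expected both bonds to be distant from their final lengths, and it judged that the transition state would be central.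

Each of these claims needs a number, and each number needs its terms. The setting, unless another is named: electronic energy, ωB97M-V/def2-TZVP//B3LYP-D3(BJ)/def2-SVP, the gas phase, with a barrier measured from the complex of the two partners.

Which pair of frontier orbitals stands closer in energy? The gap from the HOMO of partner A to the LUMO of partner B at B3LYP-D3(BJ)/def2-SVP, 7.2 eV, is larger than the gap from the HOMO of partner B to the LUMO of partner A at B3LYP-D3(BJ)/def2-SVP, 6.2 eV. What must be paid to bring the two molecules into shape? On that cost, the electronic distortion energy of partner A at B3LYP-D3(BJ)/def2-SVP in the gas phase, 24.7 kcal/mol, is larger than that of partner B, 11.5 kcal/mol. Against it stands an electronic interaction energy of -24.8 kcal/mol between the two distorted partners at the transition state at B3LYP-D3(BJ)/def2-SVP in the gas phase. The 24.7 kcal/mol of electronic energy to distort partner A, the 11.5 kcal/mol of electronic energy to distort partner B and the electronic interaction energy of -24.8 kcal/mol between them add up to the barrier of 11.4 kcal/mol in electronic energy above the separated molecules at B3LYP-D3(BJ)/def2-SVP in the gas phase.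

So how high is the barrier in the setting named above? The calculation gives a barrier of 26.6 kcal/mol above the complex of the two partners, in electronic energy at ωB97M-V/def2-TZVP//B3LYP-D3(BJ)/def2-SVP in the gas phase. The blind forecast of 27.0 kcal/mol for the barrier in electronic energy above the complex of the two partners at ωB97M-V/def2-TZVP//B3LYP-D3(BJ)/def2-SVP in the gas phase lies 0.4 kcal/mol over the calculated value and counts as a hit. At the far end of the step stands a reaction energy that comes to -21.6 kcal/mol between the minima at the two ends of the path, in electronic energy at ωB97M-V/def2-TZVP//B3LYP-D3(BJ)/def2-SVP in the gas phase.

Now the geometry, and the question of how the bonds change along the way. Along the path the bonds change in one stage. How long are the two contacts at the saddle point? The optimised structure has an N3-C9 distance of 2.28 Å at the transition state. The forecast of 2.35 Å for N3-C9 is 0.07 Å longer than the calculated value and counts as a hit. For the other contact, the same structure has an N7-C5 distance of 2.00 Å. The forecast of 2.15 Å for N7-C5 is 0.15 Å longer than the calculated value and counts as a hit. What are the two distances in the finished ring? Next come an N3-C9 distance of 1.49 Å at the product end of the path and an N7-C5 distance of 1.47 Å.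

Distances leave one thing open: how much bond is present at each of them? Charges are IAO charges and bond orders are Wiberg bond orders in the IAO basis, at B3LYP-D3(BJ)/def2-SVP. The new contacts carry an N3-C9 bond order of 0.28 at the transition state and an N7-C5 bond order of 0.45. The bonds already present in the two molecules show an N3-N8 bond order of 1.40, a C9-C5 bond order of 1.47 and an N8-N7 bond order of 2.02.

How much charge has crossed between the two molecules at that point? Partner B has given up 0.11 e of charge at the transition state, and partner A has taken up 0.11 e of charge at the transition state.

What has to be known last is the distance travelled along the path. N3-C9 stands at 29% of its change in bond order at the transition state, and N7-C5 stands at 45% of its change in bond order. The two forming bonds have made 37% of their change in bond order on average. Where on the path, then, does the saddle point lie? The blind forecast that the transition state would be central does not hold: the transition state is early.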